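Let me read the drawing. `c1ccc([N+:3](=[CH2:1])[O-:7])cc1.C[CH:5]=[CH2:8]>>C[C@@H:5]1[O:7][N:3](c2ccccc2)[CH2:1][CH2:8]1` is the methyl member. C1 is the methylene end of the dipole, N3 carries the phenyl ring, and O7 is the oxygen end. The alkene `[CH2:8]=[CH:5]C` has its methyl group on C5, and C8 is its bare methylene end. In the other member the alkene is `[CH2:8]=[CH:5][Se]C`, with a methylseleno group on C5. Everything else stays alike. Two bonds form, C1-C8 and O7-C5, and a ring of five atoms closes. So the one change sits directly on C5, an atom that takes on a new bond. I note that each member runs through an endo transition state.

What should that change do? The forecaster reasoned that a methyl group would be a weak donor to the alkene. It reasoned that selenium's lone pair would push electron density toward C8. The forecaster expected this polarization to make C1-C8 develop cheaply. The forecaster thought the long carbon-selenium bond would keep the methyl on selenium from adding much repulsion. The forecaster expected the methylseleno member to have the lower barrier and guessed a figure for the gap.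

Unless something else is named, an energy here is an electronic energy at ωB97M-V/def2-TZVP on geometries from B3LYP-D3(BJ)/def2-SVP in the gas phase and a barrier is counted from the separated molecules. On the direction of the effect, the blind forecast that the methylseleno member would have the lower barrier holds: the barrier in electronic energy above the separated molecules at ωB97M-V/def2-TZVP//B3LYP-D3(BJ)/def2-SVP in the gas phase for the methylseleno member, 9.3 kcal/mol, is lower than that for the methyl member, 10.4 kcal/mol. The blind forecast of 2.0 kcal/mol for the gap by which the methylseleno member would lie below the other, both barriers taken in electronic energy above the separated molecules at ωB97M-V/def2-TZVP//B3LYP-D3(BJ)/def2-SVP in the gas phase, came out 0.9 kcal/mol too large, which counts as a hit. In the calculation, the barrier in electronic energy above the separated molecules at ωB97M-V/def2-TZVP//B3LYP-D3(BJ)/def2-SVP in the gas phase of the methylseleno member lies 1.1 kcal/mol below that of the methyl member.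

Now I go inside each transition state. By bond order is meant the Wiberg bond order in the IAO basis, by charge the IAO charge, at B3LYP-D3(BJ)/def2-SVP. I begin with the bond that reaches the changed atom. O7-C5 at the transition state of the methyl member, 2.25 Å, is shorter than that bond at the transition state of the methylseleno member, 2.34 Å. Then I move to the other end of the alkene. C1-C8 at the transition state of the methyl member, 2.19 Å, is longer than that bond at the transition state of the methylseleno member, 2.09 Å. I want to know how the two bonds stand within one member. At the transition state of the methylseleno member, C1-C8 is further along than O7-C5. Both paths still need placing between their two ends. The transition state is early in both members.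

Now the charges. The atom that bears the group comes next, and I write down what sits there. The charge on C5 at the transition state of the methyl member, -0.06 e, is more positive than that at the transition state of the methylseleno member, -0.24 e. I check the other reacting atoms as well. The two members are about the same in the charge on C1, the charge on O7 and the charge on C8, all at the transition state.

Where does the step end? With the ring closed. The reaction energy in electronic energy between the separate, relaxed molecules of the two sides at ωB97M-V/def2-TZVP//B3LYP-D3(BJ)/def2-SVP in the gas phase for the methyl member, -40.5 kcal/mol, and that for the methylseleno member, -39.7 kcal/mol, are about the same. One more look at the barriers. The barrier in electronic energy above the separated molecules at B3LYP-D3(BJ)/def2-SVP in the gas phase for the methylseleno member, 2.1 kcal/mol, is lower than that for the methyl member, 4.5 kcal/mol.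

Does the C1-C8 distance at the transition state go along with the barrier here?

In this pair the lower barrier in electronic energy above the separated molecules at ωB97M-V/def2-TZVP//B3LYP-D3(BJ)/def2-SVP in the gas phase goes with the shorter C1-C8 distance at the transition state.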